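A forecaster working blind had the drawn reaction, `N#C[CH:2]([C-:3]=[NH2+:4])[OH:9]>>N#C/[CH:2]=[C:3](/[OH:9])[NH2:4]`, together with the bonds that change, the level and the medium, and it had no number from the calculation. The drawing gives a good deal. In the reactant C2 carries the cyano group, the hydroxyl oxygen O9 and one hydrogen, and it is joined to C3. C3 bears a formal negative charge. N4, joined to C3 by a double bond, bears a formal positive charge and two hydrogens. In the product O9 stands on C3 beside N4, and C2 keeps the cyano group and its hydrogen. The drawn change is a move of the hydroxyl group from C2 to the neighbouring C3. C2-O9 breaks and C3-O9 forms. C3-N4 drops to a single bond, and C3-C2 rises to a double bond. One bond thus forms, one breaks, and the other two only change order. Both formal charges are gone in the product.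

The forecaster pictured the reactant as a carbene at C3 that donation from N4 would strongly stabilize. It reasoned that a lone pair of O9 could reach toward a partly empty orbital on C3. The forecaster expected a bridged passage with O9 bound partly to C2 and partly to C3. It reasoned that so stabilized a carbene would resist a shift of this kind. It argued that a hydroxyl group would migrate less readily than a hydrogen, and that the oxygen would have to hold two partial bonds to carbon in a triangle. From these costs the forecaster inferred a height for the barrier. It reasoned that the bridge would force both carbon-oxygen distances to be stretched and alike. The forecaster concluded that the transition state would be central. It expected the forming C3-O9 to be somewhat longer than the breaking C2-O9 at that point.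

The calculation comes next. What follows is electronic energy at ωB97M-V/def2-TZVP on geometries from B3LYP-D3(BJ)/def2-SVP in the gas phase wherever nothing else is named, with each barrier counted from the minimum at the reactant end of the path. The path has a single stage. Three functionals can be compared on the height of the climb: on the geometries optimised at B3LYP-D3(BJ)/def2-SVP, the saddle point's and those of the minima on both sides, the barrier in electronic energy above the minimum at the reactant end of the path in the gas phase comes to 51.5 kcal/mol at B3LYP-D3(BJ)/def2-SVP, 59.9 kcal/mol at M06-2X/def2-TZVP and 57.2 kcal/mol at ωB97M-V/def2-TZVP. The blind forecast of 32.0 kcal/mol for the barrier in electronic energy above the minimum at the reactant end of the path at ωB97M-V/def2-TZVP//B3LYP-D3(BJ)/def2-SVP in the gas phase came out 25.2 kcal/mol too low. Between the two ends of the step the calculation has a reaction energy in electronic energy between the minima at the two ends of the path at ωB97M-V/def2-TZVP//B3LYP-D3(BJ)/def2-SVP in the gas phase that comes to -45.9 kcal/mol.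

The geometry of the saddle point is the next question. It holds a three-membered ring of C2, C3 and O9, and C3-N4 lies outside that ring. The bond that breaks starts from C2-O9 at 1.40 Å at the reactant end of the path and reaches C2-O9 at 1.91 Å at the transition state. The forecast of 1.85 Å for C2-O9 came out 0.06 Å too short, which counts as a hit. The new bond ends as C3-O9 at 1.35 Å at the product end of the path, and the saddle point has C3-O9 at 1.86 Å at the transition state. The forecast of 2.00 Å for C3-O9 came out 0.14 Å too long, which counts as a hit.

Electron counts along the path complete the description. Bond orders are Wiberg bond orders in the IAO basis and charges are IAO charges, at B3LYP-D3(BJ)/def2-SVP. The migrating oxygen carries -0.52 e on O9 at the reactant end of the path and -0.52 e on O9 at the transition state. Its new partner carries -0.14 e on C3 at the reactant end of the path and -0.05 e on C3 at the transition state. Its old partner carries 0.06 e on C2 at the reactant end of the path and 0.01 e on C2 at the transition state. For the two carbon-oxygen bonds the optimised saddle point has a bond order of 0.50 for C3-O9 and a bond order of 0.49 for C2-O9. The two bonds that change only in order stand at a bond order of 1.41 for C3-N4 and a bond order of 1.33 for C3-C2. C3-O9 has covered 43% of the way to its product bond order, and C2-O9 has covered 54% of the way to its product bond order. On average the two forming and breaking bonds stand at 48% of their change in bond order. On the position of the saddle point along the path, the blind forecast that the transition state would be central holds: the saddle point is central.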